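How high is the barrier of the step `CC(C)(C)C1=NN(c2cccc(Cl)c2)[C@@H](c2ccc(F)c(OC[CH:5]=[CH2:8])[c:9]2)C1>>CC(C)(C)C1=NN(c2cccc(Cl)c2)[C@@H](c2ccc(F)c3[c:9]2[CH2:8][CH:5]CO3)C1`, and how long is the forming bond at its transition state?

In the reactant, C9 is the radical carbon of the benzene ring. Its two ring neighbours are the carbon bearing the allyloxy oxygen and the carbon bearing the nitrogen-containing ring. C8 is the terminal methylene of the allyl group, doubly bonded to C5, and C5 carries the methylene attached to oxygen. C8-C9 forms and C8-C5 falls to a single bond, leaving the radical on C5 in the product.

Read left to right, the step is a six-membered ring closure by an aryl radical on an allyl group.

The forecaster reasoned that aryl radicals are very reactive and that trading a pi bond for a strong aryl-carbon bond should release much energy. It expected an early transition state with the forming bond stretched and the alkene little distorted. The forecaster thought the tether would add a penalty because the three-atom link through oxygen must fold to reach the far end of the alkene. The forecaster judged that the neighbouring nitrogen ring should have little effect on the barrier.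

The alkene of the reactant has C8-C5 measuring 1.32 Å at the path's reactant end. The optimised transition state has a C8-C9 distance of 2.33 Å in the transition structure, with C8-C5 at 1.35 Å in the transition state.

On the forming bond, the forecast of 2.32 Å for C8-C9 was 0.01 Å too short.

Now the energies: values are gas-phase electronic energy, measured from the minimum on the reactant side.

The neural network potential OrbMol v2 provided both energies and geometries.

The computation gives a barrier of 5.9 kcal/mol. The path was traced from one initial conformer.

The blind forecast of 7.5 kcal/mol for the barrier turned out 1.6 kcal/mol too high.

On the product side, the new ring carries C8-C9 of length 1.52 Å in the path's last minimum and C8-C5 measuring 1.49 Å at the path's end. For the whole step, the computed balance is a -36.2 kcal/mol reaction energy, from the first minimum to the last. The potential approximates ωB97M-V with def2-TZVPD.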